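Drawn with labels on the reacting atoms, `[nH]1[n:1][c:12]([NH2:3])[cH:11][cH:5]1>>N1[N-:1][C+:12]([NH-:3])[CH2:11][CH+:5]1` is the first reaction and `C[C:15]1=[CH:8][CH:13]=[C:4]([NH2:7])[CH2:16]O1>>C[C:15]1(/[CH:8]=[CH:13]\[C-:4]=[NH2+:7])O[CH2:16]1` is the second reaction. Each is a rearrangement: every atom of the reactant reappears in the product, and what alters is the way the atoms are joined.

The first reaction starts from an aminopyrazole. Its core is a five-membered ring of three carbons and two neighbouring nitrogens, one of which carries a hydrogen. The bare ring nitrogen is N1, and it is bonded to C12. C12 carries the amino group outside the ring, whose nitrogen is N3. C11 stands next to C12, and C5 stands next to C11 and closes the ring through the nitrogen that bears hydrogen. H3 sits on N3, while C11 and C5 each carry a hydrogen of their own. The change is a hydrogen shift: N3-H3 breaks and C11-H3 forms, which carries H3 from the amino nitrogen over C12 onto the ring carbon beside it. The ring bonds C12-C11, C5-C11 and C12-N1 each drop to a single bond. The product keeps its five-membered ring. In that product C11 is a ring methylene carbon, and N3 is left with one hydrogen. The product is drawn with a negative formal charge on N1 and on N3 and a positive formal charge on C12 and on C5. These four formal charges are new, and they balance to a neutral molecule. The level is ωB97M-V/def2-TZVP on geometries from B3LYP-D3(BJ)/def2-SVP in the gas phase throughout; each barrier is counted from the minimum at the reactant end of the path. Zero-point and thermal terms come from a frequency calculation at B3LYP-D3(BJ)/def2-SVP, at 298.15 K. The barrier of the first reaction, kind by kind, in kcal/mol: 93.1 (electronic energy), 88.4 (with zero-point energy), 88.1 (enthalpy), 88.6 (free energy, harmonic, 1 atm), 88.6 (free energy, low modes after Grimme, 1 M).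

The second reaction starts from a six-membered ring of five carbons and one oxygen. The oxygen is bonded to C15 and to C16. C15 carries a methyl group and is joined to C8; C8 is joined to C13, C13 to C4, and C4 to C16, the methylene carbon of the ring. C4 also carries the amino group, whose nitrogen is N7. The ring holds two double bonds, C15-C8 and C4-C13, linked through C8-C13. Here the moving atom is a carbon: C16-C4 breaks and C16-C15 forms, which takes C16 from C4 to C15 with its oxygen still attached. C15-C8 and C4-C13 each drop to a single bond, while C8-C13 and C4-N7 each rise to a double bond. The six-membered ring is gone. The product holds a three-membered ring of two carbons and one oxygen, an epoxide. C15 now bears the methyl group and an open chain that runs through C8 and C13 to C4 and ends at N7. The end of the chain carries a negative formal charge on C4 and a positive formal charge on N7, a pair of charges new to the molecule. The second reaction's barrier in kcal/mol: electronic energy 94.6; with zero-point energy 91.4; enthalpy 91.5; free energy (harmonic, 1 atm) 91.3; free energy (low modes after Grimme, 1 M) 91.3. A move of the standard state from 1 atm to 1 M changes neither free-energy barrier: one species goes in and one saddle point comes out in each reaction. What is left of the last step once the standard state is set aside, 0.0 in the first reaction and 0.0 kcal/mol in the second, is the low modes' treatment after Grimme.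

Read from the drawings, the two reactions share an amino group on a carbon of a ring. In the first reaction that group gives up H3. In the second reaction the group keeps its hydrogens on N7, and every other hydrogen also stays on the atom that holds it in the reactant. The ring of the first reaction remains, with its atoms in the same sequence. The ring of the second reaction opens and a new, smaller ring closes. Each product carries formal charges that its reactant lacks, four in the first reaction and two in the second reaction. Across the two drawings, one or more of the bonds that form or break in the first reaction end at a hydrogen atom, in the second reaction none does; both start from one molecule and end as one; the two are paired because their electronic barriers lie within 5.0 kcal/mol, their heavy atoms within three, they share no molecule and are not of one class. The second reaction's barrier is the higher in both: by 1.5 kcal/mol in electronic energy and by 2.7 kcal/mol in free energy (low modes after Grimme, 1 M), a gap wider by 1.2 kcal/mol. Step by step, the first reaction's barrier less the second's changes by -1.5 with zero-point energy, by -0.4 on the way to enthalpy, by +0.7 on the way to free energy and by 0.0 kcal/mol in the last step; a plus raises the first reaction's barrier against the second's. Of the four steps zero-point energy moves the gap most; that step leads in 74 of every 100 pairs of this kind (a hydrogen at the changing bonds in one reaction alone; both from one molecule to one) chosen as this one is, computed alike, in which one step leads at all; zero-point energy and the step to free energy pull against each other. Adding zero-point energy moves the first reaction's barrier by -4.7 and the second reaction's by -3.2 kcal/mol: the first reaction's step is the lower. N3-H3, the bond that breaks in the aminopyrazole, sits on the amino group outside the ring, between the amino nitrogen and its hydrogen H3. As drawn, the first reaction starts with five bonds to hydrogen, the second with nine. Above 2,500 cm-1 the first reaction has five modes in the reactant and four at the saddle point, the second nine and nine; in both the first count equals the number of bonds to hydrogen atoms; N3-H3, the one bond to hydrogen that breaks in the first reaction, stands beside one such mode that is missing at its saddle point; the second reaction has no bond to hydrogen that breaks and keeps every such mode. The modes above 2,500 cm-1 move the first reaction's barrier by -5.6 and the second's by 0.0 kcal/mol: the first reaction's part is the lower; all other modes together move the first's by +0.9 and the second's by -3.2 kcal/mol. As in 79 of 100 pairs of this kind, the reaction with a hydrogen among the atoms whose bonds form or break has the lower zero-point step; this share is counted over all pairs of the kind, and asks only which zero-point step is the lower. The modes above 2,500 cm-1 are the stretches of the bonds to hydrogen; in the first reaction the hydrogen whose bond breaks has no such stretch at the saddle point, and that stretch's zero-point energy comes off the barrier; of the gap of 5.6 kcal/mol that the modes above 2,500 cm-1 put between the two zero-point steps, all other modes together close 4.1 kcal/mol again.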